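`C[N+:6](=[CH2:8])[N-:2]C(=O)C(F)(F)F.c1cc(C[C:9]#[CH:3])co1>>C[N:6]1[CH2:8][C:9](Cc2ccoc2)=[CH:3][N:2]1C(=O)C(F)(F)F`

`C[N+:6](=[CH2:8])[N-:2]C(=O)C(F)(F)F.FC(F)(F)OC[C:9]#[CH:3]>>C[N:6]1[CH2:8][C:9](COC(F)(F)F)=[CH:3][N:2]1C(=O)C(F)(F)F`

Each of the two reactions drawn here, read from left to right, is a 1,3-dipolar cycloaddition of an azomethine imine to an alkyne.

The same azomethine imine enters both the 3-furyl member and the trifluoromethoxy member. Its chain runs from the methylene carbon C8 through N6, which carries a methyl group and the formal positive charge, to N2, which carries the formal negative charge and a trifluoroacetyl group. The partner in both members is a terminal alkyne, with the hydrogen-bearing carbon C3 triple-bonded to the internal carbon C9. In both members two bonds form: C8-C9 joins the methylene end of the azomethine imine to the internal alkyne carbon, and N2-C3 joins the negatively charged nitrogen to the terminal alkyne carbon. No bond breaks as drawn. C8-N6 drops to a single bond, and C9-C3, triple in the alkyne, stands as a double bond in the product. The one group that is changed sits on the methylene carbon attached to C9. In the 3-furyl member, this carbon bears a furan ring through a ring carbon one atom removed from the ring oxygen; in the trifluoromethoxy member, it bears a trifluoromethoxy group through oxygen. C9 gains a bond, the methylene carbon next to it gains none, and the changed group lies one atom further off. Each product contains a five-membered ring of two adjacent nitrogen atoms and three carbon atoms, with one carbon-carbon double bond and no formal charges. In the products, N6 retains its methyl group, N2 its trifluoroacetyl group, and C9 the substituted methylene carbon.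

The barriers are given at B3LYP-D3(BJ)/def2-SVP, in the gas phase, all of them; no structure is optimised anew for the other kind of energy: geometries and harmonic frequencies are those of B3LYP-D3(BJ)/def2-SVP; a barrier means, for both members, the height above the separated molecules; at 1.0 kcal/mol or less a gap counts as too close to call; a zero-point-corrected energy holds the electronic energy and the zero-point energy of the harmonic vibrations.

In electronic energy the calculation gives 5.1 kcal/mol for the 3-furyl member and 2.9 kcal/mol for the trifluoromethoxy member: the two lie 2.2 kcal/mol apart, and the trifluoromethoxy member has the lower barrier.

In the zero-point-corrected energy the barrier is 6.2 kcal/mol for the 3-furyl member and 4.0 kcal/mol for the trifluoromethoxy member, a gap of 2.2 kcal/mol with the trifluoromethoxy member as the lower.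

The barriers move by +1.1 kcal/mol for the 3-furyl member and by +1.1 kcal/mol for the trifluoromethoxy member between electronic energy and the zero-point-corrected energy; the gap, the trifluoromethoxy member's barrier less the 3-furyl member's, stays at -2.2 kcal/mol: unchanged to the tenth.

Over 147 counted pairs, made of 168 reactions of this class, the sizes of the moves have these medians: 1.0 kcal/mol for a barrier, 0.2 kcal/mol for a gap; for eight of ten gaps the move is 0.3 kcal/mol or less; the order that is called in electronic energy, in 103 pairs, stands in the zero-point-corrected energy in 101, is turned round in none and is too close to call in 2; this pair is among those counted.

With a further pair of the class in view, what the gap is in electronic energy serves as the estimate in the zero-point-corrected energy, and eight of ten stay within 0.3 kcal/mol of that; a single barrier is another matter: its median move, 1.0 kcal/mol, is at least twice the gap's, 0.2 kcal/mol; the 0.3 kcal/mol comes from the spread of the gaps' moves and says nothing of the error of the harmonic treatment.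

This pair's gap moves by 0.0 kcal/mol, within the allowance of 0.3 kcal/mol; and the order stands: the lower barrier is the trifluoromethoxy member's in electronic energy and in the zero-point-corrected energy.

How often such an estimate holds was counted on some computed cases of the class; for further cases it may hold less often.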